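`C[C:9]([O:3][C@H:8](C1CC1)[CH:6]=[CH2:2])=[CH2:1]`

Two bonds decide this step: C1-C2 forms and O3-C8 breaks. The reactant `C[C:9]([O:3][C@H:8](C1CC1)[CH:6]=[CH2:2])=[CH2:1]` holds an oxygen atom, O3, between two unsaturated arms. On one side O3 is bonded to C9, which carries a methyl group and a double bond to the methylene end C1. On the other side O3 is bonded to C8, which carries a cyclopropyl ring and the vinyl group made of C6 and C2. The two methylene ends C1 and C2 are the atoms that join. As the drawn structures show, the remaining four bonds of the chain change their order in the same step: C9-O3 rises to a double bond, C8-C6 rises to a double bond, C1-C9 drops to a single bond, and C6-C2 drops to a single bond. The product `C[C:9](=[O:3])[CH2:1][CH2:2]/[CH:6]=[CH:8]\C1CC1` is therefore a methyl ketone whose chain ends in an alkene bearing the cyclopropyl ring, which is left untouched. At the saddle point the reacting atoms C1, C2, C6, C8, O3 and C9 form a ring of six atoms, and its shape is a boat. The saddle point and the minima on both sides were optimised at B3LYP-D3(BJ)/def2-SVP, and every other level named below is a single point on those structures. How high is the barrier, and what does the reaction energy come to? A convention is needed here: what follows is electronic energy at B3LYP-D3(BJ)/def2-SVP in the gas phase wherever nothing else is named, with each barrier counted from the reactant at its lowest located minimum. The optimised structures yield a barrier in electronic energy above the reactant at its lowest located minimum at B3LYP-D3(BJ)/def2-SVP in the gas phase that comes to 28.5 kcal/mol. The change from ether to ketone comes with a reaction energy of -20.6 kcal/mol in electronic energy between the separate, relaxed molecules of the two sides at B3LYP-D3(BJ)/def2-SVP in the gas phase. How does the number look with the same basis set when the level is named otherwise? One such single point has a barrier in electronic energy above the reactant at its lowest located minimum at B3LYP/def2-SVP//B3LYP-D3(BJ)/def2-SVP in the gas phase that comes to 30.8 kcal/mol, and going from B3LYP-D3(BJ)/def2-SVP to B3LYP/def2-SVP//B3LYP-D3(BJ)/def2-SVP, in electronic energy in the gas phase, raises the barrier, counted from the reactant at its lowest located minimum, by 2.3 kcal/mol. What do the other basis sets give? With the next basis set the result is a barrier in electronic energy above the reactant at its lowest located minimum at B3LYP-D3(BJ)/6-31G(d)//B3LYP-D3(BJ)/def2-SVP in the gas phase that comes to 27.4 kcal/mol. Against the level of the geometry, going from B3LYP-D3(BJ)/def2-SVP to B3LYP-D3(BJ)/6-31G(d)//B3LYP-D3(BJ)/def2-SVP, in electronic energy in the gas phase, lowers the barrier, counted from the reactant at its lowest located minimum, by 1.1 kcal/mol. The third basis set yields a barrier in electronic energy above the reactant at its lowest located minimum at B3LYP-D3(BJ)/def2-TZVP//B3LYP-D3(BJ)/def2-SVP in the gas phase that comes to 26.4 kcal/mol, and going from B3LYP-D3(BJ)/def2-SVP to B3LYP-D3(BJ)/def2-TZVP//B3LYP-D3(BJ)/def2-SVP, in electronic energy in the gas phase, lowers the barrier, counted from the reactant at its lowest located minimum, by 2.1 kcal/mol. Two further levels remain. For one of them, going from B3LYP-D3(BJ)/def2-SVP to PBE0-D3(BJ)/def2-TZVP//B3LYP-D3(BJ)/def2-SVP, in electronic energy in the gas phase, raises the barrier, counted from the reactant at its lowest located minimum, by 1.6 kcal/mol. For the other, going from B3LYP-D3(BJ)/def2-SVP to ωB97X-D/def2-SVP//B3LYP-D3(BJ)/def2-SVP, in electronic energy in the gas phase, raises the barrier, counted from the reactant at its lowest located minimum, by 7.6 kcal/mol.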